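Look at the two molecules on the board before you think about any mechanism. On one side stands the azide `N#CC[N:2]=[N+:6]=[N-:1]`: N2 carries the cyanomethyl group, N6 sits in the middle of the three-nitrogen chain, and N1 is the unsubstituted terminal nitrogen. On the other side stands the alkyne `O=[N+]([O-])c1cccc([C:8]#[CH:4])c1`: C8 carries the nitrophenyl ring and C4 carries a hydrogen. What can you do with these two? Join the ends of the azide to the two alkyne carbons and a five-membered ring closes, and there are two ways of doing that.

One way is the path called substituted carbon at terminal nitrogen, `N#CC[N:2]=[N+:6]=[N-:1].O=[N+]([O-])c1cccc([C:8]#[CH:4])c1>>N#CC[n:2]1[n:6][n:1][c:8](-c2cccc([N+](=O)[O-])c2)[cH:4]1`. There the new bonds are N2-C4 and N1-C8, and in the product `N#CC[n:2]1[cH:4][c:8](-c2cccc([N+](=O)[O-])c2)[n:1][n:6]1` the atom C4, with its hydrogen, lies between the two groups. The other way is the path called substituted carbon at substituted nitrogen, `N#CC[N:2]=[N+:6]=[N-:1].O=[N+]([O-])c1cccc([C:8]#[CH:4])c1>>N#CC[n:2]1[n:6][n:1][cH:4][c:8]1-c1cccc([N+](=O)[O-])c1`. There the new bonds are N2-C8 and N1-C4, and in the product `N#CC[n:2]1[n:6][n:1][cH:4][c:8]1-c1cccc([N+](=O)[O-])c1` the cyanomethyl group and the nitrophenyl ring stand on the neighbouring ring atoms N2 and C8. The same atoms react on both paths; what differs is which end meets which.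

What would you expect from the drawing alone? The forecaster reasoned that the nitrophenyl ring and the cyanomethyl arm would have to pass close to each other on the way to N2-C8, at a small cost. The forecaster reasoned that the cyanomethyl group would make the azide the electrophile of the pair. It mistook N2 for the electrophilic end, which in an azide is the terminal nitrogen N1, and reasoned that N2 would then pair better with the electron-richer terminal carbon C4. The forecaster expected that the substituted carbon at terminal nitrogen path would have the lower barrier.

Unless the sentence names something else, read every energy as electronic energy at ωB97M-V/def2-TZVP on geometries from B3LYP-D3(BJ)/def2-SVP in the gas phase and every barrier as measured from the separated molecules. For the two barriers, the blind forecast that the substituted carbon at terminal nitrogen path would have the lower barrier does not hold: the barrier in electronic energy above the separated molecules at ωB97M-V/def2-TZVP//B3LYP-D3(BJ)/def2-SVP in the gas phase on the substituted carbon at terminal nitrogen path, 19.3 kcal/mol, and that on the substituted carbon at substituted nitrogen path, 18.9 kcal/mol, are about the same. Set side by side as a gap, the barrier in electronic energy above the separated molecules at ωB97M-V/def2-TZVP//B3LYP-D3(BJ)/def2-SVP in the gas phase of the substituted carbon at substituted nitrogen path and that of the substituted carbon at terminal nitrogen path lie 0.4 kcal/mol apart, which counts as about the same. The substituted carbon at substituted nitrogen path and the substituted carbon at terminal nitrogen path lie too close to name a winner.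

What do the two transition states look like? You follow the forming bonds, and for that you need one convention: the bond orders are of Wiberg's kind, in the IAO basis, at B3LYP-D3(BJ)/def2-SVP. Begin with the substituted carbon at terminal nitrogen path, and ask how far each new bond has come. Here N2-C4 has covered 23% of the way to its product bond order at the transition state of the substituted carbon at terminal nitrogen path, and N1-C8 has covered 20% of the way to its product bond order. For that pair of bonds, at the transition state of the substituted carbon at terminal nitrogen path, N2-C4 and N1-C8 are about equally far along.

Now cross to the rival path, where the pairings are exchanged. Here N2-C8 has covered 18% of the way to its product bond order at the transition state of the substituted carbon at substituted nitrogen path, and N1-C4 has covered 26% of the way to its product bond order. Put the two paths next to each other on the average: the mean share of their change in bond order that the two forming bonds have made at the transition state of the substituted carbon at terminal nitrogen path, 21%, and that at the transition state of the substituted carbon at substituted nitrogen path, 22%, are about the same. Where do these saddle points lie along the way from the separated molecules to the ring? The transition state is early in both paths.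

How evenly do the two new bonds grow at each saddle point? Synchronicity gives the measure: the synchronicity at the transition state of the substituted carbon at substituted nitrogen path, 0.83, is smaller than that at the transition state of the substituted carbon at terminal nitrogen path, 0.94.

Now go on to the two products, each with its five-membered ring closed. For these, the reaction energy in electronic energy between the separate, relaxed molecules of the two sides at ωB97M-V/def2-TZVP//B3LYP-D3(BJ)/def2-SVP in the gas phase on the substituted carbon at substituted nitrogen path, -72.5 kcal/mol, is higher than that on the substituted carbon at terminal nitrogen path, -74.8 kcal/mol.

Finally, the barriers once more, this time from the method that supplied the geometries: the barrier in electronic energy above the separated molecules at B3LYP-D3(BJ)/def2-SVP in the gas phase on the substituted carbon at substituted nitrogen path, 12.6 kcal/mol, is lower than that on the substituted carbon at terminal nitrogen path, 13.8 kcal/mol.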